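`CC[C:3]#[N+:6][N-:9]C.C[C:4]#[C:8]Br`

Take what you can read straight off the drawing. On one side you have a chain of three atoms, C3, N6 and N9: C3 carries an ethyl group, N9 carries a methyl group, and N6 in the middle carries no group at all. N6 bears the formal plus charge and N9 the formal minus charge. On the other side you have a short alkyne, whose two carbons each carry one group: C4 has a methyl group and C8 has a bromine atom. Here is the reaction as drawn: `CC[C:3]#[N+:6][N-:9]C.C[C:4]#[C:8]Br>>CC[c:3]1[n:6][n:9](C)[c:4](C)[c:8]1Br`.

What joins to what? Read the labels across the arrow. C3 is bonded to C8 on the right, and N9 is bonded to C4. So two bonds form, C3-C8 and N9-C4, and no bond breaks. Does any atom leave? None does: everything on the left stands on the right, and the bromine atom stays on C8.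

What do you get? The product has a five-membered ring, a pyrazole, built from C3, N6, N9, C4 and C8. Walk around it and you meet the ethyl group on C3, nothing on N6, a methyl group on N9, a methyl group on C4 and the bromine atom on C8. And the triple bonds? C3-N6 and C8-C4 are triple on the left, and on the right both are bonds of the ring.

Now, how high is the barrier of this step?

Energies are electronic, at B3LYP-D3(BJ)/def2-SVP; the barrier is counted from the complex of the two partners; each number in a solvent rests on single points at the gas-phase geometries and is set against the gas phase; 0.5 kcal/mol or less counts as about the same. The calculation finds a barrier of 11.4 kcal/mol in the gas phase. In acetonitrile the conductor-like model lowers the barrier by 0.4 kcal/mol and SMD lowers it by 0.6 kcal/mol: the first counts as about the same as in the gas phase. In toluene the conductor-like model lowers the barrier by 0.2 kcal/mol and SMD lowers it by 0.1 kcal/mol: both count as about the same as in the gas phase. Between the two solvents in the conductor-like model the barrier differs by 0.2 kcal/mol, which counts as about the same. Charges are IAO charges. The labelled atoms, as drawn, are C3, N6 and N9 of the three-atom chain and C4 and C8 of the alkyne, and at them C3-C8 and N9-C4 form and C3-N6 and C8-C4 lose bond order. Signs aside, the labelled atoms bear about as much charge at the transition state as at the reactant end of the path. Of every 100 steps computed alike whose labelled atoms bear about as much charge, signs aside, at the transition state, acetonitrile in the conductor-like model lowers the barrier in 55, leaves it about the same in 33 and raises it in 12: this step is one of the 33 with about the same barrier; in SMD acetonitrile lowers this step's barrier.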